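How far can the median of a class stand in for one of its members? Before that can be asked, the member has to be looked at.

The reactant is `[H]/N=[C:9]1\[C:6](=O)N[CH:7]=[C:8]1C`, a ring of five atoms as drawn: C6, the nitrogen next to it, C7, C8 and C9. C6 bears an oxygen, C8 bears a methyl group, and C9 bears the imine nitrogen outside the ring. The product is `C[C:8]([CH:7]1N[C:6]1=O)=[C:9]=N`. What has to happen between the two drawings? C6-C9 breaks, which opens the five-membered ring. C6-C7 forms, so C6, C7 and the nitrogen between them close a ring of three atoms. In the drawings C8-C7 drops to a single bond and C9-C8 rises to a double bond, which leaves C9 doubly bonded on both sides. The four carbons C6, C7, C8 and C9 are the reacting atoms, and they form a ring of four atoms at the transition state.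

What makes this reaction one of a group, and over which reactions are the group's numbers counted?

The members of the class share this much: C6-C7 forms, C6-C9 breaks, and C9-C8 and C8-C7 change their bond order, from one reactant molecule, in the RGD1 data set, computed anew at B3LYP-D3(BJ)/def2-SVP. Nothing else is shared by rule. The numbers of the class are counted over 55 of the reactions of this class from the RGD1 data set that we have computed anew, each with a path of our own that joins its two ends.

An energy is needed now, and with it a convention: unless something else is named, an energy here is an electronic energy at ωB97M-V/def2-TZVP on geometries from B3LYP-D3(BJ)/def2-SVP in the gas phase, and a barrier is counted from the minimum at the reactant end of the path. What does the middle of the group look like? The count yields a median barrier of the class of 66.0 kcal/mol in electronic energy above the minimum at the reactant end of the path, and beside it stands a median reaction energy of the class of 6.2 kcal/mol in electronic energy.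

What does the card say for this reaction when the reaction itself is kept out of the count? Here the class card's estimate of 65.7 kcal/mol for the barrier in electronic energy above the minimum at the reactant end of the path at ωB97M-V/def2-TZVP//B3LYP-D3(BJ)/def2-SVP in the gas phase, made without this reaction, came out 32.1 kcal/mol too low. How good is such an estimate across the counted reactions? The same test gives a mean absolute error of 13.1 kcal/mol for the card's own estimate of the barrier in electronic energy (the median of the other members), each member left out in turn, and for 7% of the members the left-out estimate lies within two kcal/mol of the calculated barrier.

Now the case's own energies. For this ring opening and ring closure the calculation finds a barrier of 97.8 kcal/mol in electronic energy above the minimum at the reactant end of the path at ωB97M-V/def2-TZVP//B3LYP-D3(BJ)/def2-SVP in the gas phase. Where does the product end lie? The two minima are separated by a reaction energy of 56.6 kcal/mol in electronic energy between the minima at the two ends of the path at ωB97M-V/def2-TZVP//B3LYP-D3(BJ)/def2-SVP in the gas phase.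

The lengths remain. How long are the two bonds at the saddle points of the group? For the breaking bond the count has a median C6-C9 length of 1.94 Å at the transition states of the class and a 10th-percentile C6-C9 length of 1.76 Å; for the forming bond it has a 10th-percentile C6-C7 length of 1.73 Å. What do the card's length estimates do for this member? For the forming bond, the class card's estimate of 1.95 Å for C6-C7 at the transition state, made without this reaction, came out 0.06 Å too short. For the breaking bond, the class card's estimate of 1.94 Å for C6-C9 at the transition state, made without this reaction, came out 0.50 Å too short. The optimised saddle point itself has lengths of 2.01 Å for C6-C7 and 2.44 Å for C6-C9 at the transition state. To speak of how far a bond has changed, one more convention is needed: bond orders are Wiberg bond orders in the IAO basis, at B3LYP-D3(BJ)/def2-SVP. Which of the two bonds has come further? By that count, at the transition state, C6-C7 is less advanced than C6-C9, and the transition state is late.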